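I start from what has to be made and broken in `[N-:3]=[N+:6]=[O:1].COC(=O)[CH:2]=[C:5](C)C>>COC(=O)[C@H:2]1[N:3]=[N:6][O:1][C:5]1(C)C`. O1-C5 forms. N3-C2 forms. Nothing has to break outright, but C5-C2 drops to a single bond and O1-N6 drops to a single bond. So O1 of the nitrous oxide goes to C5, the carbon with the two methyl groups, and N3 at the other end goes to C2, the carbon with the ester group.

The step drawn here, read from left to right, is a 1,3-dipolar cycloaddition of nitrous oxide to an alkene.

At the saddle point the reacting atoms form a ring of five atoms. That saddle point and the minima on both sides were optimised at B3LYP-D3(BJ)/def2-SVP, and I commit to those geometries. Every other level is a single point on them. How far does the barrier of this one saddle point differ from level to level? Which way does each level shift it? And what happens to the reaction energy?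

The setting, unless another is named: electronic energy, B3LYP-D3(BJ)/def2-SVP, the gas phase, with a barrier measured from the separated molecules.

I take the shifts in order of the names, one functional after another, one basis set after another. I begin with the other form of the same functional name.

Going from B3LYP-D3(BJ)/def2-SVP to B3LYP/6-31G(d)//B3LYP-D3(BJ)/def2-SVP, in electronic energy in the gas phase, raises the barrier, counted from the separated molecules, by 4.0 kcal/mol (this shift includes the effect of dropping the dispersion correction).

Now I change the functional and keep the basis set.

Going from B3LYP-D3(BJ)/def2-SVP to PBE0-D3(BJ)/def2-SVP//B3LYP-D3(BJ)/def2-SVP, in electronic energy in the gas phase, moves the barrier, counted from the separated molecules, by 0.5 kcal/mol: the two values count as about the same.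

Next I keep that functional and change the basis set.

Going from B3LYP-D3(BJ)/def2-SVP to PBE0-D3(BJ)/def2-TZVP//B3LYP-D3(BJ)/def2-SVP, in electronic energy in the gas phase, raises the barrier, counted from the separated molecules, by 3.2 kcal/mol.

One name remains on my list.

Going from B3LYP-D3(BJ)/def2-SVP to M06-2X/6-311+G(d,p)//B3LYP-D3(BJ)/def2-SVP, in electronic energy in the gas phase, raises the barrier, counted from the separated molecules, by 3.5 kcal/mol.

With the shifts written down, I turn to the barriers themselves, in the same order. My reference is a 24.3 kcal/mol barrier above the separated molecules, in electronic energy at B3LYP-D3(BJ)/def2-SVP in the gas phase. Beside it I write a 28.3 kcal/mol barrier above the separated molecules, in electronic energy at B3LYP/6-31G(d)//B3LYP-D3(BJ)/def2-SVP in the gas phase. My next line holds a 24.8 kcal/mol barrier above the separated molecules, in electronic energy at PBE0-D3(BJ)/def2-SVP//B3LYP-D3(BJ)/def2-SVP in the gas phase. Under that I put a 27.5 kcal/mol barrier above the separated molecules, in electronic energy at PBE0-D3(BJ)/def2-TZVP//B3LYP-D3(BJ)/def2-SVP in the gas phase. My list of barriers closes with a 27.8 kcal/mol barrier above the separated molecules, in electronic energy at M06-2X/6-311+G(d,p)//B3LYP-D3(BJ)/def2-SVP in the gas phase.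

Now the product end of the path. What separates the product from the two starting molecules in energy? I begin with a reaction energy that comes to -2.8 kcal/mol between the separate, relaxed molecules of the two sides, in electronic energy at B3LYP-D3(BJ)/def2-SVP in the gas phase. Beside it I write a reaction energy that comes to -0.8 kcal/mol between the separate, relaxed molecules of the two sides, in electronic energy at B3LYP/6-31G(d)//B3LYP-D3(BJ)/def2-SVP in the gas phase. My next line holds a reaction energy that comes to -7.3 kcal/mol between the separate, relaxed molecules of the two sides, in electronic energy at PBE0-D3(BJ)/def2-SVP//B3LYP-D3(BJ)/def2-SVP in the gas phase. Under that I put a reaction energy that comes to -5.3 kcal/mol between the separate, relaxed molecules of the two sides, in electronic energy at PBE0-D3(BJ)/def2-TZVP//B3LYP-D3(BJ)/def2-SVP in the gas phase. I close with a reaction energy that comes to -10.0 kcal/mol between the separate, relaxed molecules of the two sides, in electronic energy at M06-2X/6-311+G(d,p)//B3LYP-D3(BJ)/def2-SVP in the gas phase.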